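`[Pd+:1](<-[OH:5][B-:2]1([c:4]2ccc(cc2)F)OCCO1)([c:3]1ncnc2ncn(c21)CC(=O)OCC)<-[P:6](C(C)(C)C)(C(C)(C)C)c1ccccc1-c1ccccc1`

Start with what stays put: on both sides of this step Pd1 carries P6, the purine carbon C3 and the hydroxyl oxygen O5, and B2 keeps O5 and its five-membered glycol ring. You asked what it costs the fluorophenyl group to move across, and the step looks like this.

`[Pd+:1](<-[OH:5][B-:2]1([c:4]2ccc(cc2)F)OCCO1)([c:3]1ncnc2ncn(c21)CC(=O)OCC)<-[P:6](C(C)(C)C)(C(C)(C)C)c1ccccc1-c1ccccc1>>[Pd:1]([c:3]1ncnc2c1n(CC(OCC)=O)cn2)(<-[P:6](C(C)(C)C)(c1ccccc1-c1ccccc1)C(C)(C)C)([c:4]1ccc(F)cc1)<-[OH:5][B:2]1OCCO1`

What happens here is an aryl transfer from boron to palladium (a transmetalation). Every figure in this answer has a single origin. A neural network potential named OrbMol v2 gave both geometries and energies. Read the starting side first. The phosphine is biphenylyl di-tert-butylphosphine, bound through P6. The purine sits on Pd1 through C3, with an ethyl ester arm on a ring nitrogen, and O5 links Pd1 to B2. Boron holds four groups there: O5, the two glycol oxygens and the fluorophenyl carbon C4. At the start C4 is bound to B2 and already reaches the fourth site on Pd1. Together Pd1, O5, B2 and C4 form a four-membered ring. In the end structure B2 holds three groups. Pd1-C4 forms and C4-B2 breaks. Only this step of the coupling was computed, starting from the bound boronate.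

The forecaster, shown the drawing and no figures, judged that much of the organisation was already paid for, with the ring in place and a shift of electron density from the bond between C4 and B2 onto palladium as the main event left. The forecaster counted the electron-poor purine as a help, since it made the cationic palladium more electrophilic. Against that, the forecaster saw a fluoroaryl carbon of limited nucleophilicity, glycol oxygens that steadied the boronate, a strongly donating phosphine opposite C4 that weakened the new bond, and a strained ring that cost energy, and settled on a modest barrier. The forecaster pictured C4 bridging the two centres at the transition state, its bond to palladium still longer than a normal one and its bond to boron stretched. The end looked downhill to the forecaster, as charge separation collapsed, palladium turned neutral, boron regained its three-coordinate form with strong oxygen donation, and a strong bond from palladium to the aryl carbon appeared. The forecaster weighed O5 as a weak ligand and the two carbon groups side by side on palladium against this, and committed to a moderate release of energy.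

Now the calculation. Values are gas-phase electronic energy, counted from the starting minimum. The transfer needs a climb of 7.6 kcal/mol to the saddle point. A single starting conformer underlies the barrier. On the barrier the forecaster named 10.0 kcal/mol, which is 2.4 kcal/mol too high. The end lies 6.4 kcal/mol below the start. The final form sits behind a barrier of 14.0 kcal/mol for the way back. The guess for end minus start, -13.0 kcal/mol, turned out 6.6 kcal/mol too low. The potential imitates ωB97M-V with def2-TZVPD.

Next, follow the atoms. Pd1-C4 is 2.32 Å in the starting form, 2.15 Å at the top of the barrier and 2.04 Å in the final form. The forecast of 2.22 Å for the forming bond at the transition state lay 0.07 Å too long. C4-B2 is 1.65 Å in the starting form and 1.98 Å at the top of the barrier. On the breaking bond at the saddle point the forecaster offered 1.86 Å, which is 0.12 Å too short. The total of the angles between the oxygens at B2 moves from 325° through 342° at the top of the barrier to 360°. Then look around the metal. At the top of the barrier the four atoms on Pd1 pair off, C4 across from P6 and O5 across from C3. The angle C3-Pd1-O5 reads 166° at the top of the barrier, against 170° in the starting form and 170° in the final form. In the starting form Pd1-O5 is 2.12 Å, at the top of the barrier 2.17 Å, and Pd1-C3 passes from 1.98 Å through 1.98 Å at the top of the barrier to 1.97 Å.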